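`C[C:3]1=[C:2](F)[C:7](=[O:4])[C:6](=[O:1])[O:8]1>>C[C:3]([C:2](F)=[C:7]=[O:4])=[O:8].[C-:6]#[O+:1]`

`C[C:3]1=[C:2](C(F)(F)F)[C:7](=[O:4])[C:6](=[O:1])[O:8]1>>C[C:3]([C:2](C(F)(F)F)=[C:7]=[O:4])=[O:8].[C-:6]#[O+:1]`

Each of the two reactions drawn here, read from left to right, is a loss of carbon monoxide from a furan-2,3-dione to an alpha-oxoketene.

Same in both: the ring and what happens to it. Each reactant is a five-membered ring of four carbons and one oxygen. Going round it: O8 is bonded to C3, which carries a methyl group; C3 is double-bonded to C2; C2 is bonded to C7, a ketone carbon with O4; C7 is bonded to C6, a carbonyl carbon with O1; and C6 is bonded to O8, which completes the ring. In both the fluoro member and the trifluoromethyl member, two bonds break, O8-C6 and C6-C7, and none forms. C6 leaves with O1 as carbon monoxide, and the ring is gone. O8-C3 rises to a double bond, C2-C3 drops to a single bond, C7-C2 rises to a double bond, and C6-O1 rises to a triple bond. The other product is the open-chain alpha-oxoketene: C2, C7 and O4 make up the ketene unit, and C2 also carries an acetyl group made of C3, its methyl group and O8. The one change is the group on C2: a fluoro group in the fluoro member, a trifluoromethyl group in the trifluoromethyl member. C2 stands on neither breaking bond; it sits next to C7, one end of C6-C7.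

The two barriers have one kind of zero: the reactant at its lowest located minimum; two barriers that lie 1.0 kcal/mol or less apart count as too close to call; both levels are asked on one set of geometries, optimised at B3LYP-D3(BJ)/def2-SVP; all barriers here are electronic energies in the gas phase.

At B3LYP-D3(BJ)/def2-SVP the calculation gives 31.5 kcal/mol for the fluoro member and 28.3 kcal/mol for the trifluoromethyl member; between the two lies a gap of 3.2 kcal/mol, the trifluoromethyl member being the lower.

For the fluoro member the barrier at ωB97M-V/def2-TZVP is 30.7 kcal/mol, for the trifluoromethyl member it is 27.7 kcal/mol; between the two lies a gap of 3.0 kcal/mol, the trifluoromethyl member being the lower.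

From B3LYP-D3(BJ)/def2-SVP to ωB97M-V/def2-TZVP the fluoro member's barrier moves by -0.8 kcal/mol and the trifluoromethyl member's by -0.6 kcal/mol: the gap (the trifluoromethyl member's barrier less the fluoro member's) goes from -3.2 kcal/mol to -3.0 kcal/mol and so moves by 0.2 kcal/mol.

With 345 pairs of 238 reactions of this class counted, a gap moves by 0.5 kcal/mol in the median where a barrier moves by 0.7 kcal/mol (sizes alone), and by 1.9 kcal/mol or less in eight pairs of ten; 196 of the pairs have a gap that is called at B3LYP-D3(BJ)/def2-SVP: at ωB97M-V/def2-TZVP the order is kept in 171 of these, turned round in 2 and too close to call in 23; this pair is one of those counted.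

When a further pair of the class is taken up, the gap at ωB97M-V/def2-TZVP is usually found within 1.9 kcal/mol of the gap at B3LYP-D3(BJ)/def2-SVP; against a gap's 0.5 kcal/mol, a barrier's own median move is 0.7 kcal/mol: more, but not twice as much; what is counted is how the change of level carries through a pair, not the error of either level.

Worked on this pair: a move of 0.2 kcal/mol, within the 1.9 kcal/mol that eight of ten keep; the pair's order holds: the trifluoromethyl member has the lower barrier at B3LYP-D3(BJ)/def2-SVP and at ωB97M-V/def2-TZVP.

How often such an estimate holds was counted on some computed cases of the class; for further cases it may hold less often.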